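A: When this ring gives up sulfur dioxide, what separates the path to the E-alkene from the path to the Z-alkene?

B: Begin with the structures. What exactly is the starting ring?

A: On the E-alkene path the reactant is `C[C@H:3]1[CH:7]=[C:1](OC(F)(F)F)[CH2:4][S:8]1(=O)=O`, and on the Z-alkene path it is `C[C@@H:3]1[CH:7]=[C:1](OC(F)(F)F)[CH2:4][S:8]1(=O)=O`. Each is a ring of five atoms. The two drawings differ in the configuration at C3, but they are simply mirror images, and either enantiomer can take either path. Going round the ring, S8 is joined to C3 and to C4, C3 to C7, and C4 to C1. S8 carries two oxygens, C3 carries the methyl group, and C1 carries the trifluoromethoxy group. The ring double bond joins C7 and C1.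

B: Which bonds change on the two paths?

A: The list is the same for both: `C[C@H:3]1[CH:7]=[C:1](OC(F)(F)F)[CH2:4][S:8]1(=O)=O>>C/[CH:3]=[CH:7]/[C:1](OC(F)(F)F)=[CH2:4].O=[S:8]=O` on one path and `C[C@@H:3]1[CH:7]=[C:1](OC(F)(F)F)[CH2:4][S:8]1(=O)=O>>C/[CH:3]=[CH:7]\[C:1](OC(F)(F)F)=[CH2:4].O=[S:8]=O` on the other. C3-S8 breaks. C4-S8 breaks. C3-C7 rises to a double bond, C1-C4 rises to a double bond, and C7-C1 drops to a single bond.

B: Then the fork lies in the name of the product, and in nothing that a list of bonds can show. Where does the name belong?

A: It belongs to the new double bond between C3 and C7. C3 holds the methyl group and C7 holds C1. The other new double bond ends in C4, a methylene end, and takes no such name. The products are `C=C(/C=C/C)OC(F)(F)F` and `C=C(/C=C\C)OC(F)(F)F`, and each path also releases `O=S=O`.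

B: Three questions are open, then. How long are the two breaking bonds at each transition state? How high is each barrier? What differs between the two saddle points, and does it go with the barrier?

A: Take the E-alkene path: the calculation finds 2.42 Å for C3-S8 and 2.19 Å for C4-S8 at the E-alkene transition state.

B: And the Z-alkene path?

A: The optimised structure has 2.43 Å for C3-S8 and 2.26 Å for C4-S8 at the Z-alkene transition state.

B: Where do these saddle points stand along their paths?

A: The transition state is central in both paths.

B: What about the atom that departs, the sulfur?

A: Bond orders are Wiberg bond orders in the IAO basis and charges are IAO charges, at B3LYP-D3(BJ)/def2-SVP. The two saddle points carry S8 with a charge of 1.52 e at the E-alkene transition state and S8 with a charge of 1.50 e at the Z-alkene transition state.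

B: And the two carbons that let go of it?

A: The two paths are about the same in the C3-S8 distance, the charge on C3 and the charge on C4, all at the transition state.

B: Now the energies. How high are the two barriers?

A: Unless something else is named, an energy here is an electronic energy at ωB97M-V/def2-TZVP on geometries from B3LYP-D3(BJ)/def2-SVP in the gas phase, and a barrier is counted from the reactant at its lowest located minimum. In the calculation, from the Z-alkene path to the E-alkene path the barrier in electronic energy above the reactant at its lowest located minimum at ωB97M-V/def2-TZVP//B3LYP-D3(BJ)/def2-SVP in the gas phase goes down by 5.2 kcal/mol, from 37.5 kcal/mol to 32.3 kcal/mol.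

B: What is the verdict between the two paths?

A: The E-alkene path is favoured over the Z-alkene path, of the paths computed.

B: What do the barriers look like at the level of the geometries?

A: There, the barrier in electronic energy above the reactant at its lowest located minimum at B3LYP-D3(BJ)/def2-SVP in the gas phase on the E-alkene path, 18.8 kcal/mol, is lower than that on the Z-alkene path, 22.4 kcal/mol.

B: And the two sides of the reaction, once the molecules have parted?

A: For those, the reaction energy in electronic energy between the separate, relaxed molecules of the two sides at ωB97M-V/def2-TZVP//B3LYP-D3(BJ)/def2-SVP in the gas phase on the E-alkene path, 14.2 kcal/mol, is lower than that on the Z-alkene path, 17.6 kcal/mol.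

B: Back to the saddle points. Which distance sets them apart?

A: Look at the second breaking bond: C4-S8 at the E-alkene transition state, 2.19 Å, is shorter than that bond at the Z-alkene transition state, 2.26 Å.

B: Does this distance at the transition state go along with the barrier here?

A: In this pair the lower barrier in electronic energy above the reactant at its lowest located minimum at ωB97M-V/def2-TZVP//B3LYP-D3(BJ)/def2-SVP in the gas phase goes with the shorter C4-S8 distance at the transition state.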